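Let us put up what the forecaster could see, and what not. It had the two drawn structures, the list of bonds that change, the level and the medium; it had none of the computed numbers. The reactant is `C[C-:5]=[N+:3]=[N:9][CH:1]1O[CH2:4]1` and the product is `C[C:5]1=[N:3][N:9]=[CH:1]O[CH2:4]1`. In the reactant a three-membered ring of C1, C4 and an oxygen hangs on N9, and the chain runs on from N9 through N3 to C5, which bears a methyl group and a formal negative charge, while N3 bears the formal positive one. In the product a six-membered ring holds C5, N3, N9, C1, the oxygen and C4, and no formal charges remain. Reading one drawing against the other, C4-C5 forms and C4-C1 breaks. The oxygen keeps both of its neighbours throughout.

Now the reasoning that was built on this. The forecaster pictured electrons moving in a closed loop through C1, N9, N3, C5 and C4, with the oxygen expected simply to travel along. The forecaster reasoned that cutting a carbon-carbon single bond should be costly in itself. It thought that the small ring would give some of that cost back as it opened into the larger one. The forecaster judged C5 to be a strong carbon nucleophile, and it reasoned that the methyl group would help that slightly. It assumed that C1 would be eased on its way because nitrogen is already attached there. The forecaster concluded that the old bond would still have to be substantially broken before the new one was well developed, and from this it derived its value for the barrier. For the geometry it expected the breaking bond to be stretched well past a normal single bond and the forming bond to be still long. The forecaster pictured a saddle point balanced between the two ends, which it would class as central.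

We turn to the calculation, and we begin with the geometry of the five reacting atoms at the saddle point. For the forming bond the optimised structure has C4-C5 at 2.36 Å at the transition state, against C4-C5 at 1.51 Å at the product end of the path. The blind forecast of 2.15 Å for C4-C5 at the transition state was 0.21 Å too short. The bond of the small ring comes next, starting from C4-C1 at 1.47 Å at the reactant end of the path, and at the saddle point we find C4-C1 at 1.77 Å at the transition state. On this distance, the forecast of 2.05 Å for C4-C1 was 0.28 Å too long.

Lengths are one way of asking how far things have come; bond orders are another. A word on conventions: the charges are IAO charges and the bond orders are of Wiberg's kind, in the IAO basis, at B3LYP-D3(BJ)/def2-SVP. The calculation assigns a bond order of 0.33 for C4-C5 at the transition state and a bond order of 0.58 for C4-C1. Along the nitrogen backbone we read a bond order of 2.04 for C5-N3, a bond order of 1.34 for C1-N9 and a bond order of 1.34 for N3-N9. Expressed as progress, C4-C5 has made 32% of its change in bond order, and C4-C1 has made 40% of its change in bond order. For the pair, the two forming and breaking bonds have made 36% of their change in bond order on average. As to where the saddle point lies, the blind forecast that the transition state would be central does not hold: the saddle point is early.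

What remains is the energy. Our convention for it: the level is M06-2X/def2-TZVP//B3LYP-D3(BJ)/def2-SVP in the gas phase and the energies are given in electronic energy, unless something else is named; a barrier is counted from the minimum at the reactant end of the path. Between the two ends we have a reaction energy in electronic energy between the minima at the two ends of the path at M06-2X/def2-TZVP//B3LYP-D3(BJ)/def2-SVP in the gas phase that comes to -50.7 kcal/mol. How high is the climb? On the geometry's own footing the calculation gives a barrier of 40.0 kcal/mol in electronic energy above the minimum at the reactant end of the path at B3LYP-D3(BJ)/def2-SVP in the gas phase. A second functional yields a barrier of 39.3 kcal/mol in electronic energy above the minimum at the reactant end of the path at ωB97M-V/def2-TZVP//B3LYP-D3(BJ)/def2-SVP in the gas phase. The third value on the board is a barrier of 42.3 kcal/mol in electronic energy above the minimum at the reactant end of the path at M06-2X/def2-TZVP//B3LYP-D3(BJ)/def2-SVP in the gas phase. The blind forecast of 24.0 kcal/mol for the barrier in electronic energy above the minimum at the reactant end of the path at M06-2X/def2-TZVP//B3LYP-D3(BJ)/def2-SVP in the gas phase was 18.3 kcal/mol too low.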